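Right, everyone, we begin at the reactant end of the path, with both molecules as drawn and every bond still as it stands in the reactants. Take the sulfine, `COC/[CH:8]=[S+:4]/[O-:5]`. You see a carbon, C8, that holds one hydrogen and a methoxymethyl group and is doubly bonded to S4. S4 carries a formal positive charge, and the oxygen on it, O5, carries a formal negative charge. Now take the alkyne, `COC(=O)[C:3]#[C:1]C(F)(F)F`. Its triple bond joins C3, which bears the methyl ester group, to C1, which bears the trifluoromethyl group.

What do these two have to become? Look at the product, `COC[C@@H:8]1[S:4][O:5][C:3](C(=O)OC)=[C:1]1C(F)(F)F`. Count round its ring: C8, S4, O5, C3, C1 and back to C8, which makes five atoms. Which bonds are new? There are two: C8-C1 forms, and O5-C3 forms. Each new bond joins one end of the unit C8, S4, O5 to one end of the alkyne. So the sulfine carbon ends up on the carbon with the trifluoromethyl group, and the sulfine oxygen ends up on the carbon with the ester group. What becomes of the old bonds? C8-S4 drops to a single bond. C1-C3 is a triple bond on the left and a double bond in the ring on the right. S4 and O5 stay bonded to each other, and in the product neither carries a formal charge. C8 keeps its hydrogen and its methoxymethyl group, and it is drawn as a stereocentre in the ring.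

The step drawn here, read from left to right, is a 1,3-dipolar cycloaddition of a sulfine (a thiocarbonyl oxide) to an alkyne.

For the numbers to come, what follows is electronic energy at B3LYP-D3(BJ)/def2-SVP in the gas phase wherever nothing else is named, with each barrier counted from the complex of the two partners. And for the bonds, by bond order is meant the Wiberg bond order in the IAO basis, by charge the IAO charge. So you have three things to ask. How high is the barrier? Where along the path does the transition state lie? And how far have the two new bonds come at the points where we stop?

Now onto the path. Keep your eye on two gaps, the one between C8 and C1 and the one between O5 and C3. Where do these atoms stand at our opening stop? At 2% of the stretch of the path in which the bonds change the electronic energy at B3LYP-D3(BJ)/def2-SVP in the gas phase is 7.2 kcal/mol above the complex of the two partners, with C8-C1 at 2.76 Å (bond order 0.06), O5-C3 at 2.55 Å (0.06).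

Next, go to the top of the climb. Where does the transition state lie? The transition state comes at 45% of the stretch of the path in which the bonds change. And how do we class it? Judged by how far the bond changes have come, the transition state is early. How many stages does the path have? The path has a single stage. How high is the top? The climb comes out as a barrier in electronic energy above the complex of the two partners at B3LYP-D3(BJ)/def2-SVP in the gas phase that comes to 14.3 kcal/mol. Beside it stands a barrier in electronic energy above the complex of the two partners at ωB97M-V/def2-TZVP//B3LYP-D3(BJ)/def2-SVP in the gas phase that comes to 20.1 kcal/mol.

Now cross the top and look again at the same two gaps, reading their lengths and bond orders against those of your opening stop. At 75% of the stretch of the path in which the bonds change the electronic energy at B3LYP-D3(BJ)/def2-SVP in the gas phase is 5.0 kcal/mol below the complex of the two partners, with C8-C1 at 1.84 Å (bond order 0.80), O5-C3 at 1.73 Å (0.77). At 75% of that stretch the path is not yet at its end: the energy there lies 54.9 kcal/mol above the minimum at the product end of the path. The step as drawn carries a reaction energy of -59.9 kcal/mol in electronic energy between the minima at the two ends of the path at B3LYP-D3(BJ)/def2-SVP in the gas phase. The def2-SVP basis is too small for the bonds of oxidised sulfur. This step's reaction energy is better taken from ωB97M-V/def2-TZVP, which on the same geometries gives -52.2 kcal/mol.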